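When this cyano-bearing nitrone meets the alkyne with the trifluoromethyl group, which way round does the ring close?

Let us start with what the drawings show, before any energy comes in. One partner is `C/[N+:5]([O-:6])=[CH:4]/C#N`. Its C4 carries a cyano group and one hydrogen, and a double bond joins it to N5. N5 carries a methyl group and O6, with a positive formal charge on N5 and a negative one on O6. The other partner is `FC(F)(F)[C:2]#[CH:8]`. C2 carries the trifluoromethyl group, and C8 is the terminal carbon with its hydrogen. A triple bond joins these two carbons.

So the nitrone offers two ends, C4 and O6, and the alkyne offers two ends, C2 and C8. Each end of one partner must bond to an end of the other, and that leaves two ways to pair them. On the substituted carbon at carbon path, C4-C2 forms and O6-C8 forms, which gives `C[N:5]1[O:6][CH:8]=[C:2](C(F)(F)F)[C@@H:4]1C#N`. There the trifluoromethyl group stands on the ring carbon next to the cyano-bearing carbon. On the substituted carbon at oxygen path, C4-C8 forms and O6-C2 forms, which gives `C[N:5]1[O:6][C:2](C(F)(F)F)=[CH:8][C@@H:4]1C#N`. There the trifluoromethyl group stands on the ring carbon bonded to oxygen. The two paths share the rest: C4-N5 drops to a single bond, C2-C8 drops to a double bond, and the reacting atoms form a ring of five atoms at the transition state.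

What would one expect from the structures alone? The forecaster reasoned that the cyano group would make C4 the decisive atom. It reasoned that C4-C8 would form more readily than C4-C2. Oxygen should then close onto C2 at small penalty, and the trifluoromethyl and cyano groups would avoid their mutual repulsion. The forecaster argued that the pull of O6 toward C8 would partly offset this advantage, and it thought that the two barriers should lie close. The forecaster expected that the path with the substituted carbon at oxygen would have the lower barrier.

Now the energies: the level is ωB97M-V/def2-TZVP//B3LYP-D3(BJ)/def2-SVP in the gas phase and the energies are given in electronic energy, unless something else is named; a barrier is counted from the separated molecules. Turning to the two barriers: the blind forecast that the substituted carbon at oxygen path would have the lower barrier does not hold: the barrier in electronic energy above the separated molecules at ωB97M-V/def2-TZVP//B3LYP-D3(BJ)/def2-SVP in the gas phase on the substituted carbon at oxygen path, 11.8 kcal/mol, is higher than that on the substituted carbon at carbon path, 10.4 kcal/mol. The blind forecast of 1.5 kcal/mol for the gap by which the substituted carbon at oxygen path would lie below the other, both barriers taken in electronic energy above the separated molecules at ωB97M-V/def2-TZVP//B3LYP-D3(BJ)/def2-SVP in the gas phase, came out 2.9 kcal/mol too large.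

Set side by side, the barrier in electronic energy above the separated molecules at ωB97M-V/def2-TZVP//B3LYP-D3(BJ)/def2-SVP in the gas phase of the substituted carbon at oxygen path lies 1.4 kcal/mol above that of the substituted carbon at carbon path. In the calculation, the substituted carbon at carbon path is favoured over the substituted carbon at oxygen path, of the paths computed. Carried on to the two products, the computed energies show that the reaction energy in electronic energy between the separate, relaxed molecules of the two sides at ωB97M-V/def2-TZVP//B3LYP-D3(BJ)/def2-SVP in the gas phase on the substituted carbon at carbon path, -54.8 kcal/mol, is lower than that on the substituted carbon at oxygen path, -51.6 kcal/mol.

What do the transition states themselves look like? By bond order is meant the Wiberg bond order in the IAO basis, by charge the IAO charge, at B3LYP-D3(BJ)/def2-SVP. With those definitions in hand, the transition state is early in both paths. Beyond that, the two paths are about the same in the mean share of their change in bond order that the two forming bonds have made, the charge on C4, the charge on O6 and the synchronicity, all at the transition state.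

The alkyne carbons are where the two paths part. Where C2 bonds to C4, the transition state carries -0.15 e on C2 at the transition state of the substituted carbon at carbon path, beside -0.08 e on C8. Where C8 bonds to C4, the transition state carries -0.21 e on C8 at the transition state of the substituted carbon at oxygen path, beside -0.03 e on C2.

How far does the gap hang on the method? The barrier in electronic energy above the separated molecules at B3LYP-D3(BJ)/def2-SVP in the gas phase on the substituted carbon at carbon path, 6.1 kcal/mol, is lower than that on the substituted carbon at oxygen path, 8.1 kcal/mol.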